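Take a look at the drawing with me: `FC(F)(F)c1cccc(C[S:6][O:5][CH2:7][C:2]#[CH:4])c1>>FC(F)(F)c1cccc(C[S@@:6]([CH:4]=[C:2]=[CH2:7])=[O:5])c1`. Sulfur S6 carries oxygen O5 on one side and a methylene on the other. O5 is joined to the methylene carbon C7, C7 to the alkyne carbon C2, and the triple bond runs from C2 to the terminal carbon C4. The partner reaction starts from `[CH:4]#[C:2][CH2:7][O:5][S:6]CCC`. What has been changed? One group, the one on the methylene bonded to S6: the 3-(trifluoromethyl)phenyl member has a ring there, and the ethyl member has a chain. That group sits on no reacting atom; one methylene stands between it and S6. In the same step C4-S6 forms and C7-O5 breaks, while O5-S6 and C2-C7 each rise to a double bond and C2-C4 drops from a triple to a double bond. At the transition state the reacting atoms form a ring of five atoms.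

What should swapping the group do? The forecaster pictured sulfur handing electron density to the forming bond. It reasoned that a better donor on sulfur should ease this step, and that anything draining density from sulfur should raise the barrier. The forecaster expected the alkyl chain to donate mildly. It expected the ring and its trifluoromethyl group to withdraw density through the bonds, and that would leave sulfur a poorer nucleophile. The forecaster concluded that the ethyl member would have the lower barrier, and it also guessed how wide the gap would be.

The level is ωB97M-V/def2-TZVP//B3LYP-D3(BJ)/def2-SVP in the gas phase and the energies are given in electronic energy, unless something else is named; a barrier is counted from the reactant at its lowest located minimum. On the direction of the effect, the blind forecast that the ethyl member would have the lower barrier holds: the barrier in electronic energy above the reactant at its lowest located minimum at ωB97M-V/def2-TZVP//B3LYP-D3(BJ)/def2-SVP in the gas phase for the ethyl member, 22.5 kcal/mol, is lower than that for the 3-(trifluoromethyl)phenyl member, 24.2 kcal/mol. The blind forecast of 1.5 kcal/mol for the gap by which the ethyl member would lie below the other, both barriers taken in electronic energy above the reactant at its lowest located minimum at ωB97M-V/def2-TZVP//B3LYP-D3(BJ)/def2-SVP in the gas phase, came out 0.2 kcal/mol too small, which counts as a hit. Side by side, the barrier in electronic energy above the reactant at its lowest located minimum at ωB97M-V/def2-TZVP//B3LYP-D3(BJ)/def2-SVP in the gas phase of the ethyl member lies 1.7 kcal/mol below that of the 3-(trifluoromethyl)phenyl member.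

Now to the two transition states. By bond order is meant the Wiberg bond order in the IAO basis, at B3LYP-D3(BJ)/def2-SVP. The changed group stands one methylene away from S6. Start with the bond that S6 makes. How long is it? C4-S6 at the transition state of the 3-(trifluoromethyl)phenyl member, 2.36 Å, is longer than that bond at the transition state of the ethyl member, 2.28 Å. And how far has it come? The share of its change in bond order that C4-S6 has made at the transition state of the ethyl member, 51%, is larger than that at the transition state of the 3-(trifluoromethyl)phenyl member, 44%. Then turn to the bond that breaks, C7-O5. The two members are about the same in the C7-O5 distance and the share of its change in bond order that C7-O5 has made, all at the transition state.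

How evenly do the two bonds change within each member? C7-O5 and C4-S6 are about equally far along at the transition state of the 3-(trifluoromethyl)phenyl member, and C4-S6 and C7-O5 are about equally far along at the transition state of the ethyl member. Where on the path does the saddle point lie? The transition state is central in both members. Where does the step end? The reaction energy in electronic energy between the separate, relaxed molecules of the two sides at ωB97M-V/def2-TZVP//B3LYP-D3(BJ)/def2-SVP in the gas phase for the 3-(trifluoromethyl)phenyl member, -4.9 kcal/mol, and that for the ethyl member, -4.8 kcal/mol, are about the same. For a second look at the barriers, the barrier in electronic energy above the reactant at its lowest located minimum at B3LYP-D3(BJ)/def2-SVP in the gas phase for the 3-(trifluoromethyl)phenyl member, 22.0 kcal/mol, and that for the ethyl member, 21.8 kcal/mol, are about the same.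

Does the C4-S6 distance at the transition state go along with the barrier in this pair?

In this pair the lower barrier in electronic energy above the reactant at its lowest located minimum at ωB97M-V/def2-TZVP//B3LYP-D3(BJ)/def2-SVP in the gas phase goes with the shorter C4-S6 distance at the transition state.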